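I start with the drawing: `C[C:1]1(C)[CH:9]=[CH:5][C:7](C2OCCO2)=[CH:3][S:6]1>>C[C:1](C)=[CH:9]/[CH:5]=[C:7](/C1OCCO1)[CH:3]=[S:6]`. The ring has six atoms: S6, C1, C9, C5, C7 and C3. C1 is the saturated ring carbon, and it carries two methyl groups. C7 carries the dioxolanyl group and stands next to C3, which is bonded to S6.

The step drawn here, read from left to right, is a six-electron ring opening of a 2H-thiopyran, in which the bond from sulfur to the saturated ring carbon breaks, to an open-chain thiocarbonyl compound with a cis middle double bond.

I commit to the bookkeeping. S6-C1 breaks. S6-C3 rises to a double bond. C1-C9 rises to a double bond, and so does C5-C7. C9-C5 drops to a single bond, and C7-C3 drops to a single bond.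

What does all that cost? The forecaster judged the carbon-sulfur double bond weak, and it expected the open product to lie above the ring. It reasoned that the two methyl groups on C1 would weaken the breaking bond and stabilise the open form. Those methyl groups should then lower both the barrier and the reaction energy. The dioxolanyl group was expected to add little. Conjugation of the thioaldehyde with the diene should win back part of the cost of the new pi bond. The forecaster guessed one figure for the barrier and one for the reaction energy from these points.

I need a convention before I touch any energy. Unless something else is named, an energy here is an electronic energy at ωB97M-V/def2-TZVP on geometries from B3LYP-D3(BJ)/def2-SVP in the gas phase and a barrier is counted from the reactant at its lowest located minimum.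

With that fixed, the calculation gives a barrier that comes to 31.6 kcal/mol above the reactant at its lowest located minimum, in electronic energy at ωB97M-V/def2-TZVP//B3LYP-D3(BJ)/def2-SVP in the gas phase. The blind forecast of 26.0 kcal/mol for the barrier in electronic energy above the reactant at its lowest located minimum at ωB97M-V/def2-TZVP//B3LYP-D3(BJ)/def2-SVP in the gas phase lies 5.6 kcal/mol under the calculated value.

Next question: from where do I count? The minimum at the reactant end of the path is a starting point of its own. From that point the opening has a barrier that comes to 31.9 kcal/mol above the minimum at the reactant end of the path, in electronic energy at ωB97M-V/def2-TZVP//B3LYP-D3(BJ)/def2-SVP in the gas phase.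

Now the level of theory. Keeping the structures of the saddle point and of the minima on both sides as B3LYP-D3(BJ)/def2-SVP gave them, the barrier in electronic energy above the reactant at its lowest located minimum in the gas phase is 24.0 kcal/mol at B3LYP-D3(BJ)/def2-SVP, 23.4 kcal/mol at B3LYP-D3(BJ)/6-31G(d), 23.6 kcal/mol at B3LYP-D3(BJ)/def2-TZVP, 28.4 kcal/mol at PBE0-D3(BJ)/def2-TZVP and 31.6 kcal/mol at ωB97M-V/def2-TZVP.

I take the comparisons one at a time, and I change only the basis set in the first. Set against B3LYP-D3(BJ)/def2-SVP, B3LYP-D3(BJ)/6-31G(d)//B3LYP-D3(BJ)/def2-SVP moves the barrier, counted from the reactant at its lowest located minimum, by 0.6 kcal/mol: the two values count as about the same; both barriers are in electronic energy in the gas phase. The second comparison takes another basis set. Set against B3LYP-D3(BJ)/def2-SVP, B3LYP-D3(BJ)/def2-TZVP//B3LYP-D3(BJ)/def2-SVP moves the barrier, counted from the reactant at its lowest located minimum, by 0.4 kcal/mol: the two values count as about the same; both barriers are in electronic energy in the gas phase. The third comparison swaps the functional as well. Set against B3LYP-D3(BJ)/def2-SVP, PBE0-D3(BJ)/def2-TZVP//B3LYP-D3(BJ)/def2-SVP raises the barrier, counted from the reactant at its lowest located minimum, by 4.4 kcal/mol; both barriers are in electronic energy in the gas phase.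

I turn to where the step leads. The opening has a reaction energy that comes to 25.6 kcal/mol between the minima at the two ends of the path, in electronic energy at ωB97M-V/def2-TZVP//B3LYP-D3(BJ)/def2-SVP in the gas phase. It also has a reaction energy that comes to 19.4 kcal/mol between the minima at the two ends of the path, in electronic energy at B3LYP-D3(BJ)/def2-SVP in the gas phase. The calculation adds a reaction energy that comes to 18.9 kcal/mol between the reactant and the product, each at its lowest located minimum, in electronic energy at ωB97M-V/def2-TZVP//B3LYP-D3(BJ)/def2-SVP in the gas phase. The blind forecast of 12.0 kcal/mol for the reaction energy in electronic energy between the reactant and the product, each at its lowest located minimum at ωB97M-V/def2-TZVP//B3LYP-D3(BJ)/def2-SVP in the gas phase lies 6.9 kcal/mol under the calculated value.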